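Groups stand beside the reacting atoms in `COC(=O)[C@H]1[C@H](OC)[C@@H:5]2[CH:9]=[CH:2][C@H:1]1[N:3]=[N:7]2>>COC(=O)[C@H]1[C@H](OC)[CH:5]=[CH:9][CH:2]=[CH:1]1.[N:7]#[N:3]`: C1 is bonded to a ring carbon bearing a methyl ester group, and C5 to a ring carbon bearing a methoxy group. The step drawn here, read from left to right, is a retro-Diels-Alder loss of dinitrogen from the bicyclic adduct of an azine and an alkene. The reactant `COC(=O)[C@H]1[C@H](OC)[C@@H:5]2[CH:9]=[CH:2][C@H:1]1[N:3]=[N:7]2` is a bicycle whose bridgehead carbons C1 and C5 each carry one hydrogen and are linked by three bridges of two atoms each: the nitrogen pair N3 and N7, joined by a double bond; the carbon pair C2 and C9, also joined by a double bond; and the two substituted ring carbons. The product side holds two separate molecules. Dinitrogen, `[N:7]#[N:3]`, consists of N3 and N7. The other product, `COC(=O)[C@@H]1[CH:1]=[CH:2][CH:9]=[CH:5][C@H]1OC`, is a cyclohexadiene: a six-membered carbon ring made up of C1, C2, C9, C5 and the two substituted carbons. C5-N7 and N3-C1 break. No new bond joins two atoms that were apart in the reactant. N7-N3 rises to a triple bond. C5-C9 and C1-C2 each rise to a double bond, and C2-C9 drops to a single bond. C1 and C5, stereocentres in the reactant, are alkene carbons in the product. The comparison is of electronic energies in the gas phase; one set of geometries, optimised at B3LYP-D3(BJ)/def2-SVP, serves both levels; reaction energies are differences between the separate, relaxed molecules of the two sides. From B3LYP-D3(BJ)/def2-SVP to B3LYP-D3(BJ)/def2-TZVP this step's reaction energy goes from -34.1 kcal/mol to -40.6 kcal/mol: a shift of -6.5 kcal/mol. Over 538 counted steps of this class, the median shift is -5.9 kcal/mol, with eight of ten between -6.4 kcal/mol and -5.3 kcal/mol; this step is among those counted and lies under that span. On a further step of the class, take 5.9 kcal/mol off the value at B3LYP-D3(BJ)/def2-SVP, and the result estimates that step's reaction energy at B3LYP-D3(BJ)/def2-TZVP, allowing 0.6 kcal/mol, as far as that span reaches from the median; the margin is on the shift between the two levels alone, not on how accurate either level is. Applied to this step, the rule turns -34.1 kcal/mol into -40.0 kcal/mol (less 5.9 kcal/mol); the value computed at B3LYP-D3(BJ)/def2-TZVP is -40.6 kcal/mol, a gap of 0.6 kcal/mol, inside the margin; since the margin is the span's longer side, a step beyond the end nearer the median can still lie inside it.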